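`CC[N:3]([SiH3:1])[C:2](C)=[O:6]>>CC/[N:3]=[C:2](\C)[O:6][SiH3:1]`

`C[C:2](=[O:6])[N:3](c1ccc(C#N)cc1)[SiH3:1]>>C/[C:2]([O:6][SiH3:1])=[N:3]\c1ccc(C#N)cc1`

Each of the two reactions drawn here, read from left to right, is a 1,3-shift of a silyl group from nitrogen to oxygen.

One thing differs between the two structures: the group on N3, which is ethyl in the ethyl member and 4-cyanophenyl in the 4-cyanophenyl member. Each reactant is a silylated acetamide. C2 carries a methyl group and is double-bonded to O6, and N3 is bonded to C2, to the varied group and to Si1, the silicon of a silyl group with three hydrogens. In both members, Si1-O6 forms and Si1-N3 breaks. N3-C2 rises to a double bond, and C2-O6 drops to a single bond. The varied group sits directly on N3, a reacting atom that loses its bond to Si1, and it is next to C2. The ethyl group is attached to N3 through its methylene carbon. The 4-cyanophenyl group is attached through a ring carbon, and its cyano group lies further off, para to that carbon on the ring. Each product is a silyl imidate: C2 stands between the silylated O6 and N3, and N3 still bears the varied group.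

At 1.0 kcal/mol or less a gap counts as too close to call; the barriers are told in electronic energy, all of them at B3LYP-D3(BJ)/def2-SVP; for either member a barrier is the height above the reactant at its lowest located minimum; each structure is the one optimised in the gas phase, and the solvent model is laid on it by a single point. In the gas phase, the ethyl member has a barrier of 13.6 kcal/mol and the 4-cyanophenyl member one of 11.6 kcal/mol; the gap is 2.0 kcal/mol, and the lower barrier is the 4-cyanophenyl member's. The ethyl member's barrier stands at 13.7 kcal/mol and the 4-cyanophenyl member's at 11.7 kcal/mol in a conductor-like polarizable continuum model of toluene: the two lie 2.0 kcal/mol apart, and the 4-cyanophenyl member has the lower barrier. The barriers move by +0.1 kcal/mol for the ethyl member and by +0.1 kcal/mol for the 4-cyanophenyl member between the gas phase and the conductor-like model of toluene; the gap, the 4-cyanophenyl member's barrier less the ethyl member's, stays at -2.0 kcal/mol: no move, to the tenth. With 244 pairs of 171 reactions of this class counted, a single barrier moves by a median of 0.4 kcal/mol, the gap of a pair by a median of 0.1 kcal/mol, signs left aside; eight of ten gaps keep within 0.3 kcal/mol; the order that is called in the gas phase, in 162 pairs, stands in the conductor-like model of toluene in 155, is turned round in none and is too close to call in 7; this pair is among those counted. Should a further pair of this class come up, what the gap is in the gas phase serves as the estimate in the conductor-like model of toluene, and 0.3 kcal/mol is what eight of ten keep within; a single barrier is another matter: its median move, 0.4 kcal/mol, is at least twice the gap's, 0.1 kcal/mol; these numbers leave aside how near the continuum model comes to the truth. Worked on this pair: a move of 0.0 kcal/mol, within the 0.3 kcal/mol that eight of ten keep; the order of the two holds, with the 4-cyanophenyl member the lower in the gas phase as in the conductor-like model of toluene.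

How often such an estimate holds was counted on some computed cases of the class; for further cases it may hold less often.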